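`C[C@@H]1[C@@H](C=O)[C@@H:3]2[CH:1]=[N:9][C@H:5]1[N:4]=[N:7]2`

Next to the reacting carbons sit two groups: an aldehyde group on the ring carbon joined to C3, and a methyl group on the ring carbon joined to C5. The step as drawn is `C[C@@H]1[C@@H](C=O)[C@@H:3]2[CH:1]=[N:9][C@H:5]1[N:4]=[N:7]2>>C[C@@H]1[C@@H](C=O)[CH:3]=[CH:1][N:9]=[CH:5]1.[N:7]#[N:4]`. As drawn, from left to right, this step is a retro-Diels-Alder loss of dinitrogen from the bicyclic adduct of an azine and an alkene. The reactant `C[C@H]1[C@H:5]2[N:9]=[CH:1][C@H:3]([N:7]=[N:4]2)[C@@H]1C=O` is a bicycle: C3 and C5 are the bridgeheads, and three bridges of two atoms each run between them. One bridge is N7 and N4, joined by a double bond; one is C1 and N9, also joined by a double bond; the third is the pair of ring carbons with the two groups on them. C3, C5 and C1 each carry one hydrogen, and N9 carries none. On the product side stand two molecules. One is `C[C@H]1[CH:5]=[N:9][CH:1]=[CH:3][C@@H]1C=O`, a six-membered ring of five carbons and one nitrogen. The other is `[N:7]#[N:4]`, dinitrogen, built from N4 and N7. Two bonds break, C3-N7 and N4-C5, and no pair of atoms unbonded in the adduct is bonded in the products. C3-C1 rises to a double bond. C5-N9 rises to a double bond. N9-C1 drops to a single bond. N7-N4 rises to a triple bond. One set of geometries, optimised at B3LYP-D3(BJ)/def2-SVP, serves both levels; the comparison is of electronic energies in the gas phase; a reaction energy is the difference between the separate, relaxed molecules of the two sides. The reaction energy of this step is -30.9 kcal/mol at B3LYP-D3(BJ)/def2-SVP, -37.0 kcal/mol at B3LYP-D3(BJ)/def2-TZVP; the shift is -6.1 kcal/mol. Within the class, over 538 counted steps, the same change of level shifts the reaction energy by -5.9 kcal/mol in the median, by -6.4 kcal/mol to -5.3 kcal/mol in eight of ten; among those counted, this step lies inside that span. On a further step of the class, its reaction energy at B3LYP-D3(BJ)/def2-SVP less 5.9 kcal/mol stands for the one at B3LYP-D3(BJ)/def2-TZVP, with a margin of 0.6 kcal/mol, as far as that span reaches from the median; it is the shift's spread that the margin measures: how near either level comes to the true value is another matter. Applied to this step, the rule turns -30.9 kcal/mol into -36.8 kcal/mol (less 5.9 kcal/mol); at B3LYP-D3(BJ)/def2-TZVP the calculation gives -37.0 kcal/mol; the difference, 0.2 kcal/mol, is inside the margin.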